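On seeing the structures, the forecaster thought of a ring closure in which the diazo unit adds across the alkene. What can be read off the drawings before any guess is made? Partner A is `COC(=O)[C:9](C#N)=[N+:1]=[N-:2]`, which bears N1, N2 and C9, and partner B is `[CH2:5]=[CH:8]C#N`, which bears C5 and C8. In the labelled reaction `COC(=O)[C:9](C#N)=[N+:1]=[N-:2].N#C[CH:8]=[CH2:5]>>COC(=O)[C@@:9]1(C#N)[N:1]=[N:2][CH2:5][C@H:8]1C#N` the new bond C9-C8 forms and the new bond N2-C5 forms, and the product is a ring of five atoms. C9 bears an ester group and a cyano group. C8 bears a cyano group, and C5 is the methylene end of the alkene.

How high would the barrier be? The forecaster reasoned that the ester and cyano groups on C9 leave the dipole depleted of electrons. It reasoned that the cyano group does the same to the alkene. With both partners depleted, the forecaster expected a wide frontier orbital gap, and it expected a barrier above that of an ordinary diazoalkane with an acrylate.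

How long would the two forming bonds be at the saddle point? The forecaster mistook N2 for the nucleophilic end of the dipole, which in a diazo compound is the carbon, and thought that C5 is the electrophilic end of the alkene. On that premise, the contact between N2 and C5 was expected to be the tighter one. The contact between the two substituted carbons, C9 and C8, was expected to remain the longer one.

Where on the path would the saddle point lie? The forecaster judged that both distances would still be removed from their final values while bonding would already have begun. It therefore expected a position midway along the path.

What has to be known to test this? The geometry comes before anything else. The reacting atoms form a ring of five atoms at the transition state, with the ester carbonyl group s-cis to the reacting C9-N1 double bond, and the optimised structure has C9-C8 at 2.27 Å at the transition state. For this carbon-carbon contact, the forecast of 2.40 Å for C9-C8 came out 0.13 Å too long, which counts as a hit. The other contact is found as N2-C5 at 1.98 Å. The forecast of 2.15 Å for N2-C5 came out 0.17 Å too long. For reference, the finished ring has C9-C8 at 1.56 Å at the product end of the path and N2-C5 at 1.47 Å.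

Is this saddle point a proper one? The vibrational analysis shows a single imaginary frequency of 458i cm-1, and along the path the bonds change in one stage.

A length alone does not say how much of a bond exists, and a measure has to be agreed on: by bond order is meant the Wiberg bond order in the IAO basis, by charge the IAO charge, at B3LYP-D3(BJ)/def2-SVP. On that measure C9-C8 has made 35% of its change in bond order at the transition state, and N2-C5 has made 48% of its change in bond order. Over the pair, the two forming bonds have made 41% of their change in bond order on average. On the question of position, the blind forecast that the transition state would be central holds: this is a central transition state.

What does it cost to bring the two molecules into this shape? A convention for the energies is needed here: barriers are counted from the complex of the two partners; unless something else is named they are given in free energy (harmonic, 1 M), in the gas phase, at ωB97M-V/def2-TZVP//B3LYP-D3(BJ)/def2-SVP. The calculation asks for 27.1 kcal/mol of electronic energy to distort partner A into its transition-state shape at B3LYP-D3(BJ)/def2-SVP in the gas phase. The alkene requires 10.1 kcal/mol of electronic energy to distort partner B into its transition-state shape at B3LYP-D3(BJ)/def2-SVP in the gas phase. Against these stands an electronic interaction energy of -22.1 kcal/mol between the two distorted partners at the transition state at B3LYP-D3(BJ)/def2-SVP in the gas phase.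

What remains is the height of the climb and where the path ends. The ring closure comes with a reaction energy of -11.5 kcal/mol in free energy (harmonic, 1 M) between the minima at the two ends of the path at ωB97M-V/def2-TZVP//B3LYP-D3(BJ)/def2-SVP in the gas phase. The saddle point itself stands at a barrier in free energy (harmonic, 1 M) above the complex of the two partners at ωB97M-V/def2-TZVP//B3LYP-D3(BJ)/def2-SVP in the gas phase that comes to 29.7 kcal/mol. As to that height, the blind forecast of 22.0 kcal/mol for the barrier in free energy (harmonic, 1 M) above the complex of the two partners at ωB97M-V/def2-TZVP//B3LYP-D3(BJ)/def2-SVP in the gas phase came out 7.7 kcal/mol too low.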